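`c1ccc([N+:8](=[CH2:5])[O-:1])cc1.C1COC([C:7]#[CH:3])O1`

Both reactions start from the same nitrone, `c1ccc([N+:8](=[CH2:5])[O-:1])cc1`, with a phenyl group on N8, a methylene end at C5 and an oxygen at O1. The alkyne partner has a hydrogen on C3 and the varied group on C7.

In the first reaction, `c1ccc([N+:8](=[CH2:5])[O-:1])cc1.C1COC([C:7]#[CH:3])O1>>c1ccc([N:8]2[CH2:5][CH:3]=[C:7](C3OCCO3)[O:1]2)cc1`, that group is the 1,3-dioxolan-2-yl ring, joined to C7 through the carbon between its two oxygens. In the second, the alkyne is `Fc1c(F)c(F)c([C:7]#[CH:3])c(F)c1F`, with a pentafluorophenyl ring on C7. Two bonds form in each reaction, C5-C3 and O1-C7, and the product holds a ring of five atoms. The one change therefore sits directly on an atom that gains a bond.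

What would one expect from this swap? The forecaster reasoned that the 1,3-dioxolan-2-yl group would withdraw by induction alone, through one sigma bond. It reasoned that this group would offer no conjugation with the triple bond and would leave the alkyne essentially unactivated. The forecaster pictured the pentafluorophenyl ring as conjugated with the triple bond. It argued that this ring would pull the empty pi level of the alkyne down and would delocalize the charge appearing on the alkyne fragment. The forecaster expected the pentafluorophenyl member to have the lower barrier, and it guessed the size of the gap as well.

What follows is electronic energy at ωB97M-V/def2-TZVP on geometries from B3LYP-D3(BJ)/def2-SVP in the gas phase, with each barrier counted from the complex of the two partners, wherever nothing else is named. On the order of the two barriers: the blind forecast that the pentafluorophenyl member would have the lower barrier does not hold: the barrier in electronic energy above the complex of the two partners at ωB97M-V/def2-TZVP//B3LYP-D3(BJ)/def2-SVP in the gas phase for the pentafluorophenyl member, 16.2 kcal/mol, is higher than that for the 1,3-dioxolan-2-yl member, 12.6 kcal/mol. The blind forecast of 2.5 kcal/mol for the gap by which the pentafluorophenyl member would lie below the other, both barriers taken in electronic energy above the complex of the two partners at ωB97M-V/def2-TZVP//B3LYP-D3(BJ)/def2-SVP in the gas phase, came out 6.1 kcal/mol too large. From one member to the other, the barrier in electronic energy above the complex of the two partners at ωB97M-V/def2-TZVP//B3LYP-D3(BJ)/def2-SVP in the gas phase of the 1,3-dioxolan-2-yl member lies 3.6 kcal/mol below that of the pentafluorophenyl member.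

Now the transition states. By bond order is meant the Wiberg bond order in the IAO basis, at B3LYP-D3(BJ)/def2-SVP. How far have the forming bonds come there? The transition state is early in both members, and the mean share of their change in bond order that the two forming bonds have made at the transition state of the pentafluorophenyl member, 28%, and that at the transition state of the 1,3-dioxolan-2-yl member, 28%, are about the same.

What about the individual bonds? The varied group stands on C7. The bond to ask about next is O1-C7. O1-C7 at the transition state of the 1,3-dioxolan-2-yl member, 2.17 Å, is shorter than that bond at the transition state of the pentafluorophenyl member, 2.38 Å. At the other alkyne carbon, the new bond is C5-C3. C5-C3 at the transition state of the pentafluorophenyl member, 2.11 Å, is shorter than that bond at the transition state of the 1,3-dioxolan-2-yl member, 2.22 Å. Read within one member, at the transition state of the pentafluorophenyl member, C5-C3 is further along than O1-C7.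

How evenly do the two new bonds develop? The synchronicity at the transition state of the 1,3-dioxolan-2-yl member, 0.88, is larger than that at the transition state of the pentafluorophenyl member, 0.67.

Where does each step end? At the product end of the path, the reaction energy in electronic energy between the minima at the two ends of the path at ωB97M-V/def2-TZVP//B3LYP-D3(BJ)/def2-SVP in the gas phase for the 1,3-dioxolan-2-yl member, -52.2 kcal/mol, is lower than that for the pentafluorophenyl member, -45.1 kcal/mol.

Does the C5-C3 distance at the transition state go along with the barrier in this pair?

In this pair the lower barrier in electronic energy above the complex of the two partners at ωB97M-V/def2-TZVP//B3LYP-D3(BJ)/def2-SVP in the gas phase goes with the longer C5-C3 distance at the transition state.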